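`C[N:8]1[C:4](=[O:3])[C:6](=O)[C:2](Cl)=[C:7]1c1c(F)c(F)c(F)c(F)c1F>>C/[N:8]=[C:7](\c1c(F)c(F)c(F)c(F)c1F)[C:2](Cl)=[C:6]=O.[C-:4]#[O+:3]`

`C[N:8]1[C:4](=[O:3])[C:6](=O)[C:2](Cl)=[C:7]1c1ccc([N+](=O)[O-])cc1>>C/[N:8]=[C:7](\c1ccc([N+](=O)[O-])cc1)[C:2](Cl)=[C:6]=O.[C-:4]#[O+:3]`

The two reactions shown share their class: either one, taken from left to right as drawn, is a loss of carbon monoxide from a pyrrole-2,3-dione to an imidoylketene.

The single change between the two structures is the group on C7: the pentafluorophenyl member carries a benzene ring with five fluorine atoms there, and the 4-nitrophenyl member a benzene ring with a nitro group para to C7. On the left-hand side of each reaction stands one molecule, a five-membered ring of N8, C4, C6, C2 and C7, with a methyl group on N8, carbonyl groups at C4 and C6, and chlorine on C2. On the right-hand side stand two molecules: an open chain in which N8 is an imine nitrogen and C6 a ketene carbon, and carbon monoxide, made of C4 and O3. The same changes apply to both members. N8-C4 and C4-C6 break, and the ring is gone. N8-C7 rises to a double bond, C6-C2 rises to a double bond, and C2-C7 drops to a single bond. C4-O3, drawn double on the left-hand side, is drawn triple on the right-hand side. On both sides the changed group stands directly on C7, an atom whose bonds change. N8 and C2 are the neighbours of C7. In the ring, C4 and C6 each stand two bonds from C7. In the open chain, C6 stands two bonds from C7, and C4 has left the molecule that holds the group.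

For both members the reaction energy is taken between the separate, relaxed molecules of the two sides, right-hand side less left-hand side; structures are not part of the comparison: reactants and products are the gas-phase ones in both media; the four reaction energies are electronic energies, computed at B3LYP-D3(BJ)/def2-SVP; lower means more negative or less positive, and a lower member is named only where the two differ by more than 1.0 kcal/mol. The pentafluorophenyl member has a reaction energy of 43.8 kcal/mol in the gas phase, the 4-nitrophenyl member one of 46.2 kcal/mol; the two differ by 2.4 kcal/mol, with the pentafluorophenyl member the lower. The pentafluorophenyl member's reaction energy in a conductor-like polarizable continuum model of acetonitrile amounts to 48.3 kcal/mol, the 4-nitrophenyl member's to 49.8 kcal/mol; the pentafluorophenyl member's reaction energy is the lower of the two, by 1.5 kcal/mol. On paper, the 4-nitrophenyl member's reaction forwards and the pentafluorophenyl member's backwards add up to an exchange, whose energy is the 4-nitrophenyl member's reaction energy less the pentafluorophenyl member's. As the medium changes, the pentafluorophenyl member's reaction energy shifts by +4.5 kcal/mol, the 4-nitrophenyl member's by +3.6 kcal/mol; the difference between the two changes by 0.9 kcal/mol, from +2.4 kcal/mol to +1.5 kcal/mol. For this class the count runs over 202 pairs, which draw on 139 reactions: the median shift of a reaction energy is 4.5 kcal/mol in size, the median change of a difference 0.7 kcal/mol; eight in ten differences change by 1.6 kcal/mol or less; ranking is possible in the gas phase for 150 pairs: in the conductor-like model of acetonitrile the ranking comes out the same in 135, opposite in none, too close to call in 15; this pair was itself counted. In the case of one more pair from this class, carry the difference in the gas phase over unchanged; eight times out of ten the difference in the conductor-like model of acetonitrile lies within 1.6 kcal/mol of that; the ranking is kept in 135 of 150 ranked pairs; single reaction energies are shifted at least twice as much, 4.5 kcal/mol against 0.7 kcal/mol in the median; the 1.6 kcal/mol reflects how the differences scatter, not how accurate the continuum model is. Held against that rule, this pair's difference changes by 0.9 kcal/mol, within the rule's 1.6 kcal/mol; in the gas phase as in the conductor-like model of acetonitrile, the lower reaction energy belongs to the pentafluorophenyl member.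

How often such an estimate holds was counted on some computed cases of the class; for further cases it may hold less often.

The gas-phase reaction energies are better taken from ωB97M-V/def2-TZVP, which on the same geometries gives +33.5 kcal/mol for the pentafluorophenyl member and +34.9 kcal/mol for the 4-nitrophenyl member. In acetonitrile, by the same solvent shifts as above, they become +38.0 kcal/mol for the pentafluorophenyl member and +38.5 kcal/mol for the 4-nitrophenyl member, so there the two reaction energies are too close to rank.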